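Bonds to make and break in `Cl/[C:2]([CH+][CH:1]=[CH2:8])=[CH:6]\Cl>>Cl[C:2]1=C[CH+:1][CH2:8][C@@H:6]1Cl`: C8-C6 forms, and no bond breaks outright. C8-C1 drops to a single bond. C2-C6 drops to a single bond as well. A new double bond is drawn between C2 and the unlabelled carbon next to it, and the plus charge sits on that unlabelled carbon on the left and on C1 on the right.

The step drawn here, read from left to right, is a 4 pi electrocyclic ring closure of a pentadienyl cation.

Reading the left side as a chain, there are five carbons: C8, C1, the unlabelled carbon, C2, C6. The chain ends are C8 and C6, so a ring closes, and the product ring has five members. C8 is a bare methylene end. C6 carries one hydrogen and one chlorine, and C2 carries the other chlorine. Both chlorines stay on their carbons in the drawing.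

Open points for the saddle point. How close are C8 and C6 there? How far has the new bond come? What has happened by then to the two bonds drawn double? Does the charge on either end of the new bond shift on the way in?

Charges are IAO charges and bond orders are Wiberg bond orders in the IAO basis, at B3LYP-D3(BJ)/def2-SVP.

The saddle point has a single imaginary frequency of 256i cm-1. The calculation places C8-C6 at 2.31 Å at the transition state, and then C8-C6 at 1.54 Å at the product end of the path. In terms of bonding, the optimised structure has C8-C6 with a bond order of 0.32 at the transition state, and C8-C6 has covered 27% of the way to its product bond order. Of the two bonds drawn double, the saddle point has C8-C1 with a bond order of 1.46 and C2-C6 with a bond order of 1.29. This is an early transition state, and along the path the bonds change in one stage.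

Now the charges at the two ends of the new bond. The methylene end C8 goes from -0.14 e on C8 at the reactant end of the path to -0.17 e on C8 at the transition state. The chlorine-bearing end C6 goes from -0.06 e on C6 at the reactant end of the path to -0.09 e on C6 at the transition state.

That leaves the energy: how high is the climb, and where does the step end? The level is ωB97M-V/def2-TZVP//B3LYP-D3(BJ)/def2-SVP in the gas phase and the energies are given in electronic energy, unless something else is named; a barrier is counted from the reactant at its lowest located minimum. The climb comes out as a barrier in electronic energy above the reactant at its lowest located minimum at ωB97M-V/def2-TZVP//B3LYP-D3(BJ)/def2-SVP in the gas phase that comes to 11.8 kcal/mol. The step closes with a -18.3 kcal/mol reaction energy in electronic energy between the separate, relaxed molecules of the two sides at ωB97M-V/def2-TZVP//B3LYP-D3(BJ)/def2-SVP in the gas phase.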